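Look at the two molecules as drawn before you think about any energy. One partner is `C=[C:4]=[CH2:9]`, three carbons joined by two double bonds; C4 is the middle carbon and C9 is one of the methylene ends. The other partner is `[H]/N=C(/C)[CH:8]=[CH2:3]`. Here C8 and C3 make up a vinyl group. C8 carries H8 and sits next to the imine carbon, which also bears a methyl group. C3 is the open end of the vinyl group and carries H3.

What has to happen? Compare with the products, `C=[CH:4][CH3:9]` and `[H]/N=C(/C)[C:8]#[CH:3]`. Two hydrogens cross over. C8-H8 breaks and C4-H8 forms. C3-H3 breaks and C9-H3 forms. The vinyl group becomes an alkyne, and the three-carbon partner keeps one of its double bonds. Count the reacting atoms, C8, H8, C4, C9, H3 and C3, and you have a ring of six atoms at the transition state.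

What would you expect from the structures alone? A forecaster who saw no numbers reasoned as follows. It thought that a hydrogen arriving at C4 would leave an allyl-type fragment, and that a hydrogen arriving at C9 would gain little until then. It reasoned that loss of H8 from C8 would leave radical character beside the imine carbon, whereas loss of H3 from C3 would leave a bare vinyl radical. The forecaster concluded that C8-H8 should change before C9-H3. It pictured one hydrogen transferred before the other begins, so it expected a path in two stages through one transition state. The forecaster judged that making the alkyne would cost about what the hydrogenation of the other partner returns, so the transition state should be central. It expected the barrier to be large for a double hydrogen transfer between plain carbon frameworks, with some relief from the allyl fragment and the conjugated alkyne.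

Now walk along the computed path. Two conventions come with us: the level is B3LYP-D3(BJ)/def2-SVP in the gas phase and the energies are given in electronic energy, unless something else is named; a barrier is counted from the complex of the two partners; and the bond orders are of Wiberg's kind, in the IAO basis.

Where do the two hydrogens stand in the middle of the stretch? Watch H8 between C8 and C4, and H3 between C3 and C9: 50% into the stretch of the path in which the bonds change, the electronic energy at B3LYP-D3(BJ)/def2-SVP in the gas phase stands at 51.7 kcal/mol above the complex of the two partners; C9-H3 is 1.49 Å long (bond order 0.35), C4-H8 is 1.30 Å long (0.52), C3-H3 is 1.26 Å long (0.59), C8-H8 is 1.43 Å long (0.40).

And where is the top? In the calculation, the transition state lies at 52% of the stretch of the path in which the bonds change. On its position, the blind forecast that the transition state would be central holds: judged by how far the bond changes have come, the transition state is central.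

Next, go to the product end and look at the same four bonds again. There, 99% into the stretch of the path in which the bonds change, the electronic energy at B3LYP-D3(BJ)/def2-SVP in the gas phase stands at 24.7 kcal/mol above the complex of the two partners; C9-H3 is 1.10 Å long (bond order 0.91), C4-H8 is 1.09 Å long (0.88), C3-H3 is 1.93 Å long (0.05), C8-H8 is 1.83 Å long (0.06).

Do the two transfers come one after the other? The blind forecast that C8-H8 would change before C9-H3 along the path has the numbers leaning its way: they put C8-H8 ahead in the middle of the stretch, though not by enough on every measure for a firm call. As for the profile, the forecast that the path would run in two stages does not hold: the path runs in one stage.

How high is the climb? The path's own level gives a barrier in electronic energy above the complex of the two partners at B3LYP-D3(BJ)/def2-SVP in the gas phase that comes to 51.9 kcal/mol. A single-point energy on the same geometries yields a barrier in electronic energy above the complex of the two partners at ωB97M-V/def2-TZVP//B3LYP-D3(BJ)/def2-SVP in the gas phase that comes to 60.0 kcal/mol. For the height, then: the blind forecast of 44.0 kcal/mol for the barrier in electronic energy above the complex of the two partners at B3LYP-D3(BJ)/def2-SVP in the gas phase lies 7.9 kcal/mol under the calculated value.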